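`C[C:5]#[N+:3][CH2-:1].COC[N:8]=[CH2:6]>>COC[N:8]1[CH2:1][N:3]=[C:5](C)[CH2:6]1`

`C[C:5]#[N+:3][CH2-:1].C1CC1[N:8]=[CH2:6]>>C[C:5]1=[N:3][CH2:1][N:8](C2CC2)[CH2:6]1`

The pair shown is made of two reactions of a single class: from left to right as drawn, a 1,3-dipolar cycloaddition of a nitrile ylide to an imine each time.

One thing separates these two reactions: the group on N8 of the imine is a methoxymethyl group in the methoxymethyl member and a cyclopropyl group in the cyclopropyl member. On the left-hand side of each reaction stand two molecules, the nitrile ylide, with C1 as its methylene end, and the imine, with N8 doubly bonded to the methylene carbon C6. On the right-hand side of each stands one molecule with a five-membered ring. In both reactions, C5-C6 forms and C1-N8 forms as new bonds, and C6-N8 drops to a single bond. The triple bond of the nitrile ylide appears as a double bond in the ring, and the ylide's formal charges are gone. The changed group sits directly on N8, an atom whose bonds change, on both sides: on the imine nitrogen at the left, on the ring nitrogen at the right. In the methoxymethyl member, N8 carries the group's methylene carbon, with the oxygen next along the chain; in the cyclopropyl member, N8 carries a carbon of the cyclopropyl ring.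

In the solvent model no structure is relaxed again: reactants and products stand as optimised in the gas phase; lower means further towards the negative; at 1.0 kcal/mol or less apart, two reaction energies are too close to call; a reaction energy is, for both members, the difference between the separate, relaxed molecules of the two sides, left-hand side subtracted from right-hand side; what is compared throughout is the electronic reaction energy at B3LYP-D3(BJ)/def2-SVP.

For the reaction energy in the gas phase the calculation returns -67.0 kcal/mol for the methoxymethyl member and -63.5 kcal/mol for the cyclopropyl member; the two differ by 3.5 kcal/mol, with the methoxymethyl member the lower.

The methoxymethyl member has a reaction energy of -66.1 kcal/mol in a conductor-like polarizable continuum model of acetonitrile, the cyclopropyl member one of -62.3 kcal/mol: a difference of 3.8 kcal/mol, and the methoxymethyl member lies lower.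

Run the cyclopropyl member's reaction forwards and the methoxymethyl member's backwards, on paper: the energy of that exchange is the cyclopropyl member's reaction energy less the methoxymethyl member's.

The shifts from the gas phase to the conductor-like model of acetonitrile are +0.9 kcal/mol (the methoxymethyl member) and +1.2 kcal/mol (the cyclopropyl member); the difference reads +3.5 kcal/mol in the gas phase and +3.8 kcal/mol in the conductor-like model of acetonitrile and so changes by 0.3 kcal/mol.

Within the class (41 counted pairs from 41 reactions), a reaction energy shifts by 1.6 kcal/mol in the median, a difference by 0.4 kcal/mol (sizes only); eight in ten differences change by 0.8 kcal/mol at most; a lower member can be named in the gas phase in 35 pairs: in the conductor-like model of acetonitrile the same member is lower in 35, the other in none, and the call is too close in none; this pair is part of that count.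

Given a further pair from this class, the difference in the gas phase is kept as the estimate in the conductor-like model of acetonitrile, with 0.8 kcal/mol either way covering eight cases out of ten; the ranking is kept in 35 of 35 ranked pairs; for a single reaction energy the median shift is 1.6 kcal/mol, two times the difference's 0.4 kcal/mol or more; the 0.8 kcal/mol reflects how the differences scatter, not how accurate the continuum model is.

The rule, applied to this pair, misses by 0.3 kcal/mol, within the 0.8 kcal/mol allowed; and the methoxymethyl member keeps the lower reaction energy from the gas phase to the conductor-like model of acetonitrile.

How often such an estimate holds was counted on some computed cases of the class; for further cases it may hold less often.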